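`C[O:7][C:8](=O)[C:3](C)=[C:4](C)C`

The reactant is a methyl ester. Its carbonyl carbon, C8, carries the methoxy oxygen O7 and is bonded to C3. C3 bears one methyl group and is double-bonded to C4, which bears two methyl groups. The reaction as drawn is `C[O:7][C:8](=O)[C:3](C)=[C:4](C)C>>C[O:7][C:4](C)(C)[C:3](C)=[C:8]=O`. On the right, O7 is bonded to C4, which keeps its two methyl groups, and C3 keeps its own methyl group. C8 has become the central carbon of a ketene, double-bonded to C3 and to its oxygen.

So the methoxy group moves from C8 to C4, and those two carbons are joined only through C3. C4-O7 forms and C8-O7 breaks, while C3-C4 drops to a single bond and C8-C3 rises to a double bond. The methyl group on O7 stays on O7, the carbonyl oxygen stays on C8, and no hydrogen moves. At the transition state the reacting atoms O7, C8, C3 and C4 form a ring of four atoms.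

Two distances are the ones to watch, those from O7 to C4 and from O7 to C8, each with its bond order; bond orders are Wiberg bond orders in the IAO basis and charges are IAO charges. What follows is electronic energy at B3LYP-D3(BJ)/def2-SVP in the gas phase wherever nothing else is named, with each barrier counted from the minimum at the reactant end of the path.

Where on the path does the transition state lie? In the calculation, the transition state comes at 67% of the stretch of the path in which the bonds change. Judged by how far the bond changes have come, the transition state is central.

How do the two bonds at O7 stand at that saddle point, and what height does it reach? The atoms to look at are O7 and its two neighbours in the ring, C8 and C4. On the computed path, 67% into the stretch of the path in which the bonds change, the electronic energy at B3LYP-D3(BJ)/def2-SVP in the gas phase stands at 52.5 kcal/mol above the minimum at the reactant end of the path; C4-O7 is 1.95 Å long (bond order 0.41), C8-O7 is 1.61 Å long (0.63). The path's own barrier is a barrier of 52.5 kcal/mol in electronic energy above the minimum at the reactant end of the path at B3LYP-D3(BJ)/def2-SVP in the gas phase. Beside it stands a barrier of 55.1 kcal/mol in electronic energy above the minimum at the reactant end of the path at ωB97M-V/def2-TZVP//B3LYP-D3(BJ)/def2-SVP in the gas phase.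

Does one of the two bonds at O7 move ahead of the other? At the saddle point itself, C4-O7 and C8-O7 are about equally far along at the transition state. Each bond also has its own midpoint on the path: C4-O7 is half changed at 69% of the stretch of the path in which the bonds change, and C8-O7 is half changed at 71% of that stretch. As for the sequence, along the path C4-O7 and C8-O7 change together.

Is there any intermediate on the way from the ester to the ketene? The answer from the calculation is short: the path has a single stage.

What is there to see beyond the saddle point? The next place to look is the far edge of the stretch in which the bonds change, with the same two distances at O7 in view. There, 100% into the stretch of the path in which the bonds change, the electronic energy at B3LYP-D3(BJ)/def2-SVP in the gas phase stands at 26.3 kcal/mol above the minimum at the reactant end of the path; C4-O7 is 1.46 Å long (bond order 0.89), C8-O7 is 2.24 Å long (0.07). At 100% of that stretch the path is not yet at its end: the energy there lies 8.0 kcal/mol above the minimum at the product end of the path. The step as a whole has an 18.3 kcal/mol reaction energy in electronic energy between the minima at the two ends of the path at B3LYP-D3(BJ)/def2-SVP in the gas phase.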